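Which bonds change in the step `CC(C)[C:5](=[CH2:8])[CH2:7][O:9][S@:1](C)=O>>CC(C)[C:5]([CH2:8][S:1](C)(=O)=[O:9])=[CH2:7]`, and what sits at the reacting atoms? The bond C8-S1 has to be made and the bond C7-O9 has to be broken. The step drawn here, read from left to right, is a [2,3] rearrangement of an allyl sulfinate to an allyl sulfone. The reactant has a chain of three carbon atoms, C8, C5 and C7, with a double bond drawn between C8 and C5 and a single bond between C5 and C7. C5, the middle atom of this chain, bears an isopropyl group. C8 is a methylene end with no substituent, and C7 is a methylene group bonded to O9. O9 links C7 to S1, a stereocentre as drawn, which also bears a methyl group and a doubly bonded oxygen atom. At the saddle point the reacting atoms form a ring of five atoms: S1, O9, C7, C5 and C8. In the product C8-S1 is the new bond, C8-C5 drops to a single bond, C5-C7 rises to a double bond and O9-S1 rises to a double bond: S1 now bears two doubly bonded oxygen atoms, and C7 is the methylene end. Barriers from the reactant at its lowest located minimum, in electronic energy, in the gas phase, on geometries optimised at B3LYP-D3(BJ)/def2-SVP. Between B3LYP/def2-SVP and B3LYP-D3(BJ)/def2-SVP this step's barrier moves by -1.6 kcal/mol: from 36.5 kcal/mol to 34.9 kcal/mol. The median move among 98 steps of its class computed alike is -1.2 kcal/mol; between -2.2 kcal/mol and +0.3 kcal/mol fall eight of ten moves: this step lies inside that span. A median move of -1.2 kcal/mol is less than the scatter around it: the allowance counts for more than the median; on a next step computed alike the B3LYP/def2-SVP barrier and the class's median together estimate the barrier that B3LYP-D3(BJ)/def2-SVP would give, allowance 1.5 kcal/mol: in the class itself that held for eight of ten or more of the steps. With nothing added this step's barriers at B3LYP/def2-SVP and at B3LYP-D3(BJ)/def2-SVP lie 1.6 kcal/mol apart; once the median is added the distance is 0.4 kcal/mol (the sum: 35.3 kcal/mol): within the allowance. This step belongs to the 98 steps counted.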